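Student: How close can somebody come to this ring contraction from the drawn structures alone, and where does such a forecast land against the calculation?

Let me begin with what the forecaster could see, and what not. It saw the reactant `C[C@@H:7]1O[C:8](O)=[CH:2][C:4]1=[O:1]` and the product `C[C@@H:7]1O[C@:8]1(O)[CH:2]=[C:4]=[O:1]`, the list of bonds that change, and the method that was to be used. It saw no energy, no length and no bond order. What anyone can read off the drawings is this. The reactant is a five-membered ring that holds one oxygen atom. C7 carries a methyl group and is bonded to the ring oxygen and to C4, the carbonyl carbon. C8 carries a hydroxyl group and the same ring oxygen. In the step C7-C4 breaks and C7-C8 forms, so C7, C8 and the ring oxygen end up in a three-membered ring. C8-C2 drops to a single bond, and C4-C2 rises to a double bond. C2, C4 and O1 then hang outside the small ring as a ketene. Nothing enters or leaves the molecule.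

Now the reasoning. The forecaster pictured a shift of C7 from C4 to C8 in one motion. It reasoned that the oxygen groups on C8 would help that carbon to take up C7, and that the carbonyl group at C4 would take up the electron pair left there. The forecaster judged that this help would not pay for the product's two costs: a three-membered ring has to be built, and a conjugated system has to be given up for a ketene. The product should therefore lie high above the reactant. From that the forecaster inferred that the transition state would look like the product. The breaking bond was expected to be stretched a good way already, and the new bond was expected to be fairly short though still beyond a normal single bond. For the barrier, the forecaster argued that the costs of the product would show up in the climb, and that the geometry of an alkyl shift on a small ring would be awkward as well.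

Then the calculation, one thing after the other. At the saddle point the reacting atoms form a ring of four atoms, C7, C8, C2 and C4, and the optimised structure has a single imaginary frequency of 547i cm-1. The new bond comes next: the saddle point shows a C7-C8 distance of 1.83 Å at the transition state, on its way to a C7-C8 distance of 1.48 Å at the product end of the path. For this bond, the blind forecast of 1.85 Å for C7-C8 at the transition state came out 0.02 Å too long, which counts as a hit. The bond that opens starts from a C7-C4 distance of 1.55 Å at the reactant end of the path and stands at the saddle point with a C7-C4 distance of 2.22 Å at the transition state. The forecast of 2.15 Å for C7-C4 came out 0.07 Å too short, which counts as a hit.

How far have the two bonds come, counted in bond order? A word on the bookkeeping: the charges are IAO charges and the bond orders are of Wiberg's kind, in the IAO basis, at B3LYP-D3(BJ)/def2-SVP. In these terms C7-C8 has made 47% of its change in bond order at the transition state, and C7-C4 has made 70% of its change in bond order. Over both, on average the two forming and breaking bonds stand at 58% of their change in bond order. On the look of the saddle point, the blind forecast that the transition state would be late does not hold: this is a central transition state.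

What remains is the height. The convention is needed here: barriers are counted from the minimum at the reactant end of the path; unless something else is named they are given in electronic energy, in the gas phase, at ωB97M-V/def2-TZVP//B3LYP-D3(BJ)/def2-SVP. The two ends of the path are separated by a reaction energy in electronic energy between the minima at the two ends of the path at ωB97M-V/def2-TZVP//B3LYP-D3(BJ)/def2-SVP in the gas phase that comes to 40.0 kcal/mol. The climb to the saddle point comes out as a barrier of 76.7 kcal/mol in electronic energy above the minimum at the reactant end of the path at ωB97M-V/def2-TZVP//B3LYP-D3(BJ)/def2-SVP in the gas phase. Set against that number, the blind forecast of 55.0 kcal/mol for the barrier in electronic energy above the minimum at the reactant end of the path at ωB97M-V/def2-TZVP//B3LYP-D3(BJ)/def2-SVP in the gas phase came out 21.7 kcal/mol too low.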